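Start with the frontier orbitals of the two molecules that meet here, where partner A is `[CH:1]#[C:5]C(C)(C)C1CC1`, which bears C1 and C5, and partner B is `C[B:9](Cl)[Cl:7]`, which bears Cl7 and B9. The calculation places the HOMO of partner A at -7.3 eV at B3LYP-D3(BJ)/def2-SVP and the LUMO of partner A at 1.2 eV at B3LYP-D3(BJ)/def2-SVP. Across from these stand the HOMO of partner B at -8.4 eV at B3LYP-D3(BJ)/def2-SVP and the LUMO of partner B at -1.1 eV at B3LYP-D3(BJ)/def2-SVP. Which pairing offers the narrower gap, the filled orbital of partner A with the empty orbital of partner B, or the reverse? The gap from the HOMO of partner A to the LUMO of partner B at B3LYP-D3(BJ)/def2-SVP, 6.1 eV, is smaller than the gap from the HOMO of partner B to the LUMO of partner A at B3LYP-D3(BJ)/def2-SVP, 9.6 eV.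

Now the structures. The step as drawn runs `CC(C)(C1CC1)[C:5]#[CH:1].C[B:9](Cl)[Cl:7]>>CC(C)(C1CC1)/[C:5](=[CH:1]/[Cl:7])[B:9](C)Cl`. As drawn, from left to right, this step is a haloboration of an alkyne, boron and the halogen adding to one side over four centres.

Read the drawing atom by atom. C5 and C1 are joined by a triple bond on the left and by a double bond on the right. C5 carries a carbon bearing two methyl groups and a cyclopropyl ring, and C1 carries one hydrogen. B9 holds a methyl group and two chlorines, one of them Cl7. Two bonds form, C5-B9 and C1-Cl7, and one breaks, B9-Cl7. Several questions stand open.

Which way does charge move as the partners meet? The bond orders are of Wiberg's kind, in the IAO basis and the charges are IAO charges, at B3LYP-D3(BJ)/def2-SVP. Partner A has given up 0.30 e of charge at the transition state, and partner B has taken up 0.30 e of charge at the transition state. At one end of the forming carbon-chlorine bond the calculation sets -0.25 e on C1 at the reactant end of the path beside -0.01 e on C1 at the transition state. At the other end stand -0.07 e on Cl7 at the reactant end of the path and -0.19 e on Cl7 at the transition state.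

What does the saddle point look like? The optimised structure, with a single imaginary frequency of 232i cm-1, has C5-B9 at 1.73 Å and C1-Cl7 at 2.42 Å and B9-Cl7 at 1.97 Å at the transition state.

How far has each bond travelled by then? C5-B9 has covered 65% of the way to its product bond order, while C1-Cl7 has covered 24% of the way to its product bond order. For the bond that breaks, B9-Cl7 has covered 38% of the way to its product bond order.

How do these changes line up along the whole path? Along the path C5-B9 changes before C1-Cl7, and along the path C1-Cl7 and B9-Cl7 change together. Along the path the bonds change in one stage.

Where between the two ends does the saddle point lie? On average the three forming and breaking bonds stand at 42% of their change in bond order at the transition state, and the transition state is central.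

What does it cost to bring the two partners into this shape? The level is ωB97M-V/def2-TZVP//B3LYP-D3(BJ)/def2-SVP in the gas phase, the energies are given in electronic energy and a barrier is counted from the complex of the two partners, unless something else is named. The calculation charges 18.4 kcal/mol of electronic energy to distort partner A into its transition-state shape at B3LYP-D3(BJ)/def2-SVP in the gas phase. Alongside this comes 30.9 kcal/mol of electronic energy to distort partner B into its transition-state shape at B3LYP-D3(BJ)/def2-SVP in the gas phase. Once bent, the two meet with an electronic interaction energy of -33.3 kcal/mol between the two distorted partners at the transition state at B3LYP-D3(BJ)/def2-SVP in the gas phase.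

How high is the barrier, then? The computed path has a barrier of 24.3 kcal/mol above the complex of the two partners, in electronic energy at ωB97M-V/def2-TZVP//B3LYP-D3(BJ)/def2-SVP in the gas phase.

And where does the step end? It closes with a reaction energy that comes to -5.1 kcal/mol between the minima at the two ends of the path, in electronic energy at ωB97M-V/def2-TZVP//B3LYP-D3(BJ)/def2-SVP in the gas phase.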